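On seeing `CC(=O)Oc1ccc([C:6]#[N+:3][S-:5])cc1.Br[C:8]#[CH:7]>>CC(=O)Oc1ccc(-[c:6]2[n:3][s:5][c:8](Br)[cH:7]2)cc1`, the forecaster thought of a new ring closing between the two molecules. As drawn, from left to right, this step is a 1,3-dipolar cycloaddition of a nitrile sulfide to an alkyne. Partner A is `CC(=O)Oc1ccc([C:6]#[N+:3][S-:5])cc1`, which bears N3, S5 and C6, and partner B is `[CH:7]#[C:8]Br`, which bears C7 and C8.

Start with what the drawing shows. In partner A a chain runs from C6 through N3 to S5, with a formal plus charge on N3 and a formal minus charge on S5. C6 also carries a benzene ring, and the acetoxy group sits at the opposite corner of that ring. In partner B a triple bond joins C7 and C8, with hydrogen on C7 and bromine on C8. The product `CC(=O)Oc1ccc(-[c:6]2[cH:7][c:8](Br)[s:5][n:3]2)cc1` has a five-membered ring. Its ring runs C6, N3, S5, C8, C7. Two bonds form, C6-C7 and S5-C8. C6 keeps its benzene ring, C7 its hydrogen and C8 its bromine.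

The forecaster reasoned that a nitrile sulfide should be a very reactive partner. It expected the bromoalkyne to be a small partner that bromine would activate only a little. From that pair the forecaster inferred a figure for the barrier in free energy above the complex of the two partners. The forecaster expected S5-C8 to be the longer of the two contacts at the transition state because it pictured sulfur as large and its bond to carbon as long. It assumed that C6-C7 would be the shorter contact. The forecaster judged the transition state to be central because it pictured both forming bonds as still long and the new ring as far from planar.

Now the calculation, where the path runs in one stage. Its saddle point has C6-C7 measuring 2.33 Å at the transition state. The forecast of 2.27 Å for C6-C7 is 0.06 Å shorter than the calculated value and counts as a hit. On the sulfur side the structure shows S5-C8 measuring 2.75 Å. The forecast of 2.55 Å for S5-C8 is 0.20 Å shorter than the calculated value. For scale, the finished ring has C6-C7 measuring 1.44 Å at the product end of the path and S5-C8 measuring 1.73 Å.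

Lengths are one measure and bonding is another. For the state of the bonds, the bond orders are of Wiberg's kind, in the IAO basis and the charges are IAO charges, at B3LYP-D3(BJ)/def2-SVP. The saddle point carries a C6-C7 bond order of 0.21 at the transition state and an S5-C8 bond order of 0.21. The two triple bonds drawn in the partners stand at a C6-N3 bond order of 2.17 and a C7-C8 bond order of 2.61. The two forming bonds have made 18% of their change in bond order on average. At the transition state, S5-C8 and C6-C7 are about equally far along, with a synchronicity of 1.00 at the transition state. The blind forecast that the transition state would be central does not hold: this is an early transition state.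

What do the orbitals of the two separate molecules offer each other? The calculation has a gap of 5.7 eV from the HOMO of partner A to the LUMO of partner B at B3LYP-D3(BJ)/def2-SVP and a gap of 5.5 eV from the HOMO of partner B to the LUMO of partner A at B3LYP-D3(BJ)/def2-SVP.

Then comes the cost of the reaction, and here barriers are counted from the complex of the two partners; unless something else is named they are given in free energy (low modes after Grimme, 1 atm), in the gas phase, at M06-2X/def2-TZVP//B3LYP-D3(BJ)/def2-SVP. Each molecule has to be bent into its saddle-point shape, and the electronic distortion energy of partner B at B3LYP-D3(BJ)/def2-SVP in the gas phase, 8.8 kcal/mol, is smaller than that of partner A, 11.4 kcal/mol. Once bent, the two partners meet with an electronic interaction energy of -12.2 kcal/mol between the two distorted partners at the transition state at B3LYP-D3(BJ)/def2-SVP in the gas phase. The path as a whole ends with a -72.2 kcal/mol reaction energy in free energy (low modes after Grimme, 1 atm) between the minima at the two ends of the path at M06-2X/def2-TZVP//B3LYP-D3(BJ)/def2-SVP in the gas phase. Starting from the two molecules apart, the calculation has a barrier in electronic energy above the separated molecules at B3LYP-D3(BJ)/def2-SVP in the gas phase that comes to 8.1 kcal/mol. The climb from the complex stands as a barrier in free energy (low modes after Grimme, 1 atm) above the complex of the two partners at M06-2X/def2-TZVP//B3LYP-D3(BJ)/def2-SVP in the gas phase that comes to 20.5 kcal/mol. The blind forecast of 18.0 kcal/mol for the barrier in free energy (low modes after Grimme, 1 atm) above the complex of the two partners at M06-2X/def2-TZVP//B3LYP-D3(BJ)/def2-SVP in the gas phase lies 2.5 kcal/mol under the calculated value.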